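`C[O:3][CH2:4][N:1](C)[CH2:7]O`

Three carbons sit on N1 of `C[O:3][CH2:4][N:1](C)[CH2:7]O`, a tertiary amine: a methyl group and the two methylene carbons C4 and C7. C4 also bears O3, the oxygen of a methoxy group. C7 also bears a hydroxyl group. Each methylene carbon stands between N1 and an oxygen, and the two oxygens differ in what they carry: O3 has a methyl group, the oxygen on C7 has a hydrogen. The drawn molecule is open-chain and neutral, with single bonds throughout. The step as drawn is `C[O:3][CH2:4][N:1](C)[CH2:7]O>>C[N:1]=[CH2:4].C[O:3][CH2:7]O`. Steps of two public data sets, computed anew, with the same pattern of forming, breaking and order-changing bonds between the same elements make up its class.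

Which bonds change? One bond forms and two break. C7-O3 forms. C7-N1 breaks, and C4-O3 breaks as well. C4-N1 rises to a double bond. All four changes belong to the same step, and they touch four atoms: N1, C4, O3 and C7.

What stays in place? The methyl group on N1 stays on N1, the methyl group on O3 stays on O3, and the hydroxyl group stays on C7. Every bond to hydrogen also stays as drawn, and no hydrogen changes its atom.

What shape do the reacting atoms take on the way? At the saddle point N1, C4, O3 and C7 form a ring of four atoms.

What does the step leave? One molecule gives two. The imine `C[N:1]=[CH2:4]` holds the new double bond: C4 is now a methylene end, and N1 bears the methyl group and C4 alone. The hemiacetal `C[O:3][CH2:7]O` holds the new bond from C7 to O3: C7 now bears two oxygens, the methoxy oxygen and the hydroxyl oxygen.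

Electronic energies in the gas phase, barriers from the minimum at the reactant end of the path; both levels on geometries from B3LYP-D3(BJ)/def2-SVP. This step's barrier reads 95.3 kcal/mol at M06-2X/def2-TZVP and 91.9 kcal/mol at ωB97M-V/def2-TZVP, a move by -3.4 kcal/mol. The class's own record, 143 steps computed alike: a median move of -3.2 kcal/mol, eight of ten from -3.8 kcal/mol to -2.0 kcal/mol: this step lies inside that span. In eight of ten or more of these steps the class's median, added to the barrier at M06-2X/def2-TZVP, gave the barrier at ωB97M-V/def2-TZVP to within 1.2 kcal/mol: on a next step of the class computed alike allow for that much. For this step too the sum came within the allowance: 92.1 kcal/mol, 0.2 kcal/mol from its barrier at ωB97M-V/def2-TZVP; taken as it is, the barrier at M06-2X/def2-TZVP misses that at ωB97M-V/def2-TZVP by 3.4 kcal/mol; this step is one of the 143 steps counted.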